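`CC(=O)[C:5]1=[C:3](C(C)(C)C)[O:9][C:4](=[O:1])[C:8]1=[O:10]>>CC(=O)[C:5]([C:3](C(C)(C)C)=[O:9])=[C:8]=[O:10].[C-:4]#[O+:1]`

`CC(C)(C)[C:3]1=[C:5](F)[C:8](=[O:10])[C:4](=[O:1])[O:9]1>>CC(C)(C)[C:3]([C:5](F)=[C:8]=[O:10])=[O:9].[C-:4]#[O+:1]`

The pair shown is made of two reactions of a single class: each time, from left to right as drawn, a loss of carbon monoxide from a furan-2,3-dione to an alpha-oxoketene.

The acetyl member and the fluoro member share one ring and one tert-butyl group: on the left-hand side of each stands a single molecule, a five-membered ring of four carbons and one oxygen, with the tert-butyl group on C3. The ring holds two neighbouring carbonyl groups, C4 with O1 and C8 with O10, and a ring double bond between C3 and C5. On the right-hand side of each stand two molecules: the open-chain alpha-oxoketene and carbon monoxide. Two bonds are gone, O9-C4 and C4-C8, and no new pair of atoms is joined. C4 and O1 make up the carbon monoxide, where C4-O1 is drawn as a triple bond. In the open chain, O9-C3 rises to a double bond, C8-C5 rises to a double bond, and C5-C3 drops to a single bond. The one group that differs stands on C5: an acetyl group, attached through its carbonyl carbon, in the acetyl member, and a fluorine atom in the fluoro member. It is on C5 on both sides, an atom in neither broken bond, next to C8, which is an end of the broken C4-C8. On the left-hand side C5 is a ring atom; on the right-hand side it is the chain carbon between C3 and C8.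

Right-hand side less left-hand side, taken between the separate, relaxed molecules of the two sides: that is either member's reaction energy; gas phase and electronic energy are common to the four reaction energies; the structures of reactants and products were optimised once, at B3LYP-D3(BJ)/def2-SVP, and both levels use them; a difference of 1.0 kcal/mol or less is too close to call; above that, the lower reaction energy is the more negative or less positive one.

At M06-2X/def2-TZVP, 12.1 kcal/mol is computed as the reaction energy of the acetyl member, 22.9 kcal/mol as that of the fluoro member; the two differ by 10.8 kcal/mol, with the acetyl member the lower.

The reaction energies at ωB97M-V/def2-TZVP are 12.4 kcal/mol (the acetyl member) and 22.1 kcal/mol (the fluoro member); the difference comes to 9.7 kcal/mol, and the lower value belongs to the acetyl member.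

The difference, the fluoro member's reaction energy less the acetyl member's, is itself a reaction energy: that of a formal exchange, the fluoro member's reaction run forwards and the acetyl member's run backwards.

The acetyl member's reaction energy shifts by +0.3 kcal/mol between M06-2X/def2-TZVP and ωB97M-V/def2-TZVP; the fluoro member's shifts by -0.8 kcal/mol: the difference goes from +10.8 kcal/mol to +9.7 kcal/mol, a change of 1.1 kcal/mol.

For 391 counted pairs from 284 reactions of the class, signs aside, the median is 0.7 kcal/mol for a reaction energy's shift and 0.2 kcal/mol for a difference's change, and 0.8 kcal/mol bounds the change in eight pairs out of ten; 229 pairs can be ranked at M06-2X/def2-TZVP, and at ωB97M-V/def2-TZVP the ranking is unchanged in 212, reversed in none and lost, as too close, in 17; this pair was itself counted for the class.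

In the case of one more pair from this class, the difference at M06-2X/def2-TZVP is kept as the estimate at ωB97M-V/def2-TZVP, with 0.8 kcal/mol either way covering eight cases out of ten; the lower member stays the lower in 212 of 229 pairs that can be ranked; one reaction energy alone shifts by 0.7 kcal/mol in the median, at least double the 0.2 kcal/mol of a difference; the counts compare one setting with the other and give no verdict on either level.

Carried over unchanged, this pair's difference would be off by 1.1 kcal/mol, outside the 0.8 kcal/mol allowed; the ranking is the same both times: the acetyl member lies lower at M06-2X/def2-TZVP and at ωB97M-V/def2-TZVP.

How often such an estimate holds was counted on some computed cases of the class; for further cases it may hold less often.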